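Notes to self, a pair of reactions to keep side by side. The first reaction as drawn is `[H]/N=[C:4](/C)[NH2:11].C[C:6](N)=[O:3]>>[H]/N=[C:4](/C)[O:3][C:6](C)(N)[NH2:11]`, and the second reaction as drawn is `C[CH:5]1N[C:2]1(C=O)[CH3:7].[O:13]=[CH2:10]>>C[CH:5](N[C:2](C=O)=[CH2:7])[CH2:10][OH:13]`. Between the amidine adding across the amide and the aziridine opening onto formaldehyde, which one has the higher barrier in electronic energy, and how do the two stand in free energy?

Start with the first reaction. One reactant is an amidine: a central carbon, C4, carrying a methyl group, an imine nitrogen with its hydrogen, and an amino nitrogen, N11. The other reactant is acetamide: the carbon C6 carries a methyl group, an amino group and a doubly bonded oxygen, O3. Now the bond changes, one at a time. C4-N11 breaks. C6-N11 forms, so the amino nitrogen ends up on the amide carbon. O3-C4 forms, and C6-O3 drops to a single bond. Count: two bonds form and one breaks. At the transition state the reacting atoms form a ring of four atoms: C4, N11, C6 and O3. In the product, C4 keeps its methyl group and its imine nitrogen, and its third substituent is O3 in place of N11. C6 now has four single bonds, to a methyl group, two amino groups and O3. New at the end: an oxygen bridge between the two old central carbons, and a carbon bearing two amino groups. Gone: the amide carbonyl. The hydrogen drawn on the imine nitrogen stays where it is.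

Now the second reaction. One reactant is an aziridine, a three-membered ring made of C5, C2 and a nitrogen. C5 bears a methyl group. C2 bears a formyl group and a methyl group, whose carbon is C7, and H7 is one of the hydrogens on C7. The other reactant is formaldehyde, with the carbon C10 doubly bonded to the oxygen O13. Bond by bond again: C5-C2 breaks, so the ring opens. C5-C10 forms, tying the old ring carbon to the formaldehyde carbon. C7-H7 breaks and O13-H7 forms, so H7 passes from the methyl carbon to the oxygen. C2-C7 rises to a double bond, and C10-O13 drops to a single bond. Count: two bonds form and two break. At the transition state the reacting atoms form a ring of six atoms: C5, C10, O13, H7, C7 and C2. The product is an open chain. The nitrogen still links C2 and C5. C2 keeps its formyl group and now carries C7 as a methylene end, and C5 carries its methyl group and a hydroxymethyl group built from C10 and O13. New at the end: a hydroxyl group and a carbon-carbon double bond. Gone: the three-membered ring and the formaldehyde carbonyl.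

Side by side, the drawings share a feature: in each, a carbon-oxygen double bond of one reactant ends up single, and both of its atoms pick up a new partner. Neither drawing carries a formal charge. The new partners are different, though. At the amide they are a nitrogen on the carbon and a carbon on the oxygen; at formaldehyde they are a carbon on the carbon and a hydrogen on the oxygen. The second reaction starts from a ring and opens it, while the first has no ring in any drawn molecule. The second product keeps a carbonyl, in its formyl group, and the first product has none. Now the named atoms of both drawings, sorted by element: in the second reaction a hydrogen is among the atoms whose bonds form or break, in the first reaction none is; both start from two molecules and end as one; the two are paired because their electronic barriers lie within 5.0 kcal/mol, their heavy atoms within three, they share no molecule and are not of one class.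

In the second drawing H7 begins on C7 and ends on O13, inside the hydroxyl group of the product. The amidine drawing has N11 and O3 as the atoms that change partners.

Each barrier is counted from the separated molecules; all stand at ωB97M-V/def2-TZVP on geometries from B3LYP-D3(BJ)/def2-SVP in the gas phase. A frequency calculation at B3LYP-D3(BJ)/def2-SVP gives the zero-point and thermal terms; the temperature is 298.15 K. The barrier of the first reaction, kind by kind, in kcal/mol: 54.1 (electronic energy), 55.6 (with zero-point energy), 54.3 (enthalpy), 69.3 (free energy, harmonic, 1 atm), 67.3 (free energy, low modes after Grimme, 1 M). From electronic energy to free energy, the second reaction's barrier in kcal/mol reads 57.2 (electronic energy), 57.1 (zero-point energy added), 55.8 (enthalpy), 68.8 (free energy, harmonic, 1 atm), 67.1 (free energy, low modes after Grimme, 1 M). From 1 atm to 1 M both free-energy barriers fall by 1.9 kcal/mol at 298.15 K (RT ln 24.46): in each reaction two molecules become one saddle point. Apart from the standard state, the last step moves the first reaction's barrier by about -0.2 and the second's by about +0.2 kcal/mol: the low modes' treatment after Grimme.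

The second reaction's barrier is the higher by 3.1 kcal/mol in electronic energy; in free energy (low modes after Grimme, 1 M) no more than 1.0 kcal/mol lies between the two. Zero-point energy changes the first reaction's barrier less the second's by +1.6, the step to enthalpy by 0.0, the step to free energy by +2.0 and the last step by -0.3 kcal/mol: +3.3 kcal/mol in all, from -3.1 kcal/mol in electronic energy to +0.2 kcal/mol in free energy (low modes after Grimme, 1 M); a plus raises the first reaction's barrier against the second's. No other step moves the gap as far as the step to free energy does; among pairs of this kind (a hydrogen at the changing bonds in one reaction alone; both from two molecules to one) chosen as this one is, computed alike, in which one step leads at all, it is that step in 42 of every 100. From enthalpy to free energy (harmonic, 1 atm) the first reaction's barrier shifts by +15.0 and the second reaction's by +13.0 kcal/mol; 2.0 kcal/mol lies between the two steps, and the higher one is the first reaction's. The first reaction: translation +10.8, rotation +5.9, vibrations -1.7 kcal/mol: together the step of +15.0 kcal/mol from enthalpy to free energy (harmonic, 1 atm). The second reaction: translation +10.5, rotation +4.3, vibrations -1.8 kcal/mol: together the step of +13.0 kcal/mol from enthalpy to free energy (harmonic, 1 atm). Of the two parts of this step, only in the motion of whole molecules (translation and rotation) do the two reactions differ by more than 0.5 kcal/mol: by 1.9 kcal/mol; not in the vibrations; in 82 of 100 pairs of this kind in which this step leads the larger of the two differences comes from the motion of whole molecules. The zero-point step is the lower where a hydrogen is among the atoms whose bonds form or break, as in 67 of 100 pairs of this kind; here every pair of the kind is counted, whichever step leads, and only the two zero-point steps are compared.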